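Two methyl groups stand beside the reacting atoms of `C[C:8](=[O:3])[C:7](C)=[C:4]=N>>[H]/N=[C:4]1\[O:3][C:8](C)=[C:7]1C`: one on the carbonyl carbon C8 and one on C7. A carbon-oxygen bond forms, a carbon-carbon single bond becomes a double bond, a carbon-carbon double bond becomes a single bond and a carbon-oxygen double bond becomes a single bond: this pattern the step shares with the other members of its class, steps that start from one molecule, all from a public data set, all recomputed alike. Membership goes by the changing bonds and by which of them share an atom, not by what else the molecule bears; the largest member has 9 non-hydrogen atoms. The reactant is a ketenimine, an open chain in which C7 is doubly bonded to C4 and C4 is doubly bonded to a nitrogen bearing one hydrogen. Besides its methyl group, C7 carries the acetyl carbon C8, and the carbonyl oxygen O3 stands three bonds from C4 along the chain through C8 and C7. C4 bears no substituent other than that nitrogen and C7. In the step, C4-O3 forms and closes these four atoms into a ring. C7-C4 drops to a single bond, C8-O3 drops to a single bond, and C8-C7 rises to a double bond. The product is a four-membered ring containing one oxygen: O3 now links C4 and C8 by single bonds, the ring's carbon-carbon double bond joins the two methyl-bearing carbons C8 and C7, and C4 holds the imine nitrogen outside the ring. Electronic energies in the gas phase, barriers from the minimum at the reactant end of the path; both levels on geometries from B3LYP-D3(BJ)/def2-SVP. +0.2 kcal/mol: by so much this step's barrier moves from B3LYP-D3(BJ)/def2-SVP, 22.5 kcal/mol, to ωB97M-V/def2-TZVP, 22.7 kcal/mol. Of its class 123 steps are computed alike: for them that move has a median of -2.1 kcal/mol, and eight of ten lie between -4.3 kcal/mol and -0.6 kcal/mol: this step lies over the upper end of that span. Here the allowance outweighs the class's median move, -2.1 kcal/mol; take the barrier at B3LYP-D3(BJ)/def2-SVP of a next step computed alike and add the median of its class; the barrier at ωB97M-V/def2-TZVP should lie within 2.2 kcal/mol of that: eight of ten or more of the counted steps lay inside. This step's own barriers, 22.5 kcal/mol at B3LYP-D3(BJ)/def2-SVP and 22.7 kcal/mol at ωB97M-V/def2-TZVP, differ by 0.2 kcal/mol; the class's median added gives a sum of 20.4 kcal/mol, 2.3 kcal/mol away: outside the allowance; for this one step adding the median widens the miss. This step is itself among the 123 steps counted.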